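`C/[CH:3]=[CH:2]\CC#N.Fc1c(F)c(F)c([C:8](=[O:5])[O:6][OH:9])c(F)c1F`

On the board, C3 carries a methyl group and C2 carries a cyanomethyl group, with a double bond between them, and the cyano group stands one carbon away from C2. The partner has the pentafluorophenyl ring on C8, with O5 as the carbonyl oxygen on that carbon, and a chain from C8 through O6 to O9, where H9 sits at the end. We write the whole step out: `C/[CH:3]=[CH:2]\CC#N.Fc1c(F)c(F)c([C:8](=[O:5])[O:6][OH:9])c(F)c1F>>C[C@H:3]1[C@@H:2](CC#N)[O:9]1.Fc1c(F)c(F)c([C:8]([OH:5])=[O:6])c(F)c1F`. From the drawing, C3-O9, C2-O9 and H9-O5 form, and O9-O6 and O9-H9 break. The step drawn here, read from left to right, is an epoxidation of an alkene by a peracid (the Prilezhaev reaction).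

The forecaster reasoned that the pentafluorophenyl ring would make O9 more electrophilic and lower the barrier. It reasoned that the cyano group would push slightly the other way by deactivating the alkene. It judged the barrier from the balance of those two effects. The forecaster expected C3-O9 to change before O9-H9 since it pictured the proton shift from O9 to O5 as a relay that would lag. It reasoned that a strongly exothermic step should bring an early transition state. It pictured a path that would run in two stages through the one transition state: ring formation with peroxide cleavage, then proton shuttling.

Now we walk the path, and we need our conventions on the board. Unless the sentence names something else, read every energy as electronic energy at B3LYP-D3(BJ)/def2-SVP in the gas phase and every barrier as measured from the complex of the two partners. By bond order is meant the Wiberg bond order in the IAO basis, by charge the IAO charge.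

We watch O9 and its links to C3, C2, O6 and H9, along with H9-O5. 26% into the stretch of the path in which the bonds change, the electronic energy at B3LYP-D3(BJ)/def2-SVP in the gas phase stands at 15.0 kcal/mol above the complex of the two partners; C3-O9 is 2.26 Å long (bond order 0.17), C2-O9 is 2.15 Å long (0.21), H9-O5 is 1.69 Å long (0.12), O9-H9 is 1.00 Å long (0.73), O9-O6 is 1.71 Å long (0.66).

Where does the transition state lie on this stretch? The transition state comes at 38% of the stretch of the path in which the bonds change. The blind forecast that the transition state would be early holds: judged by how far the bond changes have come at the transition state, 26% on average (under 40% early, over 60% late), the transition state is early; the per cent of the stretch says where it lies on the way, which is another measure.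

How high does the saddle stand? The calculation gives a barrier that comes to 24.3 kcal/mol in electronic energy above the complex of the two partners at ωB97M-V/def2-TZVP//B3LYP-D3(BJ)/def2-SVP in the gas phase. The path itself carries a barrier that comes to 16.1 kcal/mol in electronic energy above the complex of the two partners at B3LYP-D3(BJ)/def2-SVP in the gas phase. The blind forecast of 14.0 kcal/mol for the barrier in electronic energy above the complex of the two partners at B3LYP-D3(BJ)/def2-SVP in the gas phase came out 2.1 kcal/mol too low.

Do the bonds change together or one after the other? Along the path O9-H9 lags behind O9-O6. Taking these two bonds in turn, O9-O6 is half changed at 41% of the stretch of the path in which the bonds change, and O9-H9 is half changed at 86% of that stretch. At H9, along the path H9-O5 and O9-H9 change together. The blind forecast that the path would run in two stages does not hold: along the path the bonds change in one stage.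

Now the pair C3-O9 and O9-H9. The forecast that C3-O9 would change before O9-H9 along the path has the numbers leaning for it: they put C3-O9 ahead, though not by enough on every measure for a firm call.

We move on and look again at O9, and at H9 between O9 and O5. 76% into the stretch of the path in which the bonds change, the electronic energy at B3LYP-D3(BJ)/def2-SVP in the gas phase stands at 1.4 kcal/mol above the complex of the two partners; C3-O9 is 1.83 Å long (bond order 0.61), C2-O9 is 1.67 Å long (0.73), H9-O5 is 1.51 Å long (0.28), O9-H9 is 1.11 Å long (0.57), O9-O6 is 2.16 Å long (0.12). At 76% of that stretch the path is not yet at its end: the energy there lies 62.4 kcal/mol above the minimum at the product end of the path. The step has a reaction energy of -61.0 kcal/mol in electronic energy between the minima at the two ends of the path at B3LYP-D3(BJ)/def2-SVP in the gas phase.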